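On the left of `COC(=O)C[N+:6](=[CH2:3])[CH-:5][CH:8]=[C:9](C)[CH3:7]>>COC(=O)C[N:6]([CH3:3])/[CH:5]=[CH:8]\[C:9](C)=[CH2:7]`, nitrogen N6 carries the formal positive charge and three groups: the methylene end C3, joined to it by a double bond; the carbon C5, which bears one hydrogen and the formal negative charge; and a methylene group that leads on to the methyl ester. From C5 the chain runs to C8, and C8 is joined by a double bond to C9. C9 bears two methyl groups, and one of them, C7, carries the hydrogen H7. As drawn, from left to right, this step is a [1,6] shift of hydrogen from a methyl group, cis to the dipole on the far carbon of the vinyl group, to the methylene end of a vinyl azomethine ylide, giving an N-methyl-1-aminodiene. The H7-C7 bond breaks and the H7-C3 bond forms. N6-C3 drops to a single bond, and C8-C5 rises to a double bond. C9-C8 drops to a single bond, and C7-C9 rises to a double bond. The product `[CH2:7]=[C:9](C)/[CH:8]=[CH:5]\[N:6]([CH3:3])CC(=O)OC` has no formal charges: N6 is a neutral amine nitrogen, C3 is its new methyl group, and C7 is a terminal methylene group on C9. On geometries from B3LYP-D3(BJ)/def2-SVP throughout: electronic energies in the gas phase, with barriers from the reactant at its lowest located minimum. Between B3LYP-D3(BJ)/def2-SVP and ωB97M-V/def2-TZVP this step's barrier moves by +1.4 kcal/mol: from 3.9 kcal/mol to 5.3 kcal/mol. Among the 127 steps of its class computed alike the median move is +2.3 kcal/mol; between +1.2 kcal/mol and +3.3 kcal/mol lie eight of ten: this step lies inside that span. Take what B3LYP-D3(BJ)/def2-SVP gives for the barrier of a next step computed alike, add the class's median, and the result estimates the ωB97M-V/def2-TZVP barrier within an allowance of 1.1 kcal/mol: in the class itself that held for eight of ten or more of the steps. By themselves this step's two barriers differ by 1.4 kcal/mol; the class's median added gives a sum of 6.2 kcal/mol, 0.9 kcal/mol away: within the allowance. This step is itself among the 127 steps counted.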